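The bonds to make and break come straight from this drawing: `[BH3-:6][NH3+:3].C/[N:5]=[CH:9]/c1cccc(Cl)c1>>[BH2:6][NH2:3].C[NH:5][CH2:9]c1cccc(Cl)c1`. H3-N5 and H6-C9 are new bonds. H3-N3 and B6-H6 break. C9-N5 drops to a single bond. So H3 goes from N3 to N5, and H6 goes from B6 to C9. As drawn, from left to right, this step is a transfer of two hydrogens from an amine borane to an imine.

The saddle point and the minima on both sides were optimised at B3LYP-D3(BJ)/def2-SVP. Every other level I use is a single point on those geometries. What is open? How high is the barrier at the geometry's own level? How far does it shift at each other level? What does the reaction energy come to each time?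

The level is B3LYP-D3(BJ)/def2-SVP in the gas phase and the energies are given in electronic energy, unless something else is named; a barrier is counted from the separated molecules. I begin at the geometry's own level. My starting number is a barrier in electronic energy above the separated molecules at B3LYP-D3(BJ)/def2-SVP in the gas phase that comes to 6.8 kcal/mol. Beside it I write a -24.1 kcal/mol reaction energy in electronic energy between the separate, relaxed molecules of the two sides at B3LYP-D3(BJ)/def2-SVP in the gas phase.

Now I change the basis set and keep everything else. The calculation gives a barrier in electronic energy above the separated molecules at B3LYP-D3(BJ)/6-31G(d)//B3LYP-D3(BJ)/def2-SVP in the gas phase that comes to 9.3 kcal/mol. In electronic energy in the gas phase, the change from B3LYP-D3(BJ)/def2-SVP to B3LYP-D3(BJ)/6-31G(d)//B3LYP-D3(BJ)/def2-SVP raises the barrier, counted from the separated molecules, by 2.5 kcal/mol. With it comes a -22.1 kcal/mol reaction energy in electronic energy between the separate, relaxed molecules of the two sides at B3LYP-D3(BJ)/6-31G(d)//B3LYP-D3(BJ)/def2-SVP in the gas phase.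

Next I go back to the original basis set and drop the dispersion term. This step now has a barrier in electronic energy above the separated molecules at B3LYP/def2-SVP//B3LYP-D3(BJ)/def2-SVP in the gas phase that comes to 14.3 kcal/mol. In electronic energy in the gas phase, the change from B3LYP-D3(BJ)/def2-SVP to B3LYP/def2-SVP//B3LYP-D3(BJ)/def2-SVP raises the barrier, counted from the separated molecules, by 7.5 kcal/mol. I note a -23.0 kcal/mol reaction energy in electronic energy between the separate, relaxed molecules of the two sides at B3LYP/def2-SVP//B3LYP-D3(BJ)/def2-SVP in the gas phase.

I keep the dispersion term off and change the basis set again. Here I get a barrier in electronic energy above the separated molecules at B3LYP/6-31G(d)//B3LYP-D3(BJ)/def2-SVP in the gas phase that comes to 16.8 kcal/mol. In electronic energy in the gas phase, the change from B3LYP-D3(BJ)/def2-SVP to B3LYP/6-31G(d)//B3LYP-D3(BJ)/def2-SVP raises the barrier, counted from the separated molecules, by 10.1 kcal/mol. Beside that stands a -21.0 kcal/mol reaction energy in electronic energy between the separate, relaxed molecules of the two sides at B3LYP/6-31G(d)//B3LYP-D3(BJ)/def2-SVP in the gas phase.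

Now the other functional, with the dispersion term back and the original basis set. I write down a barrier in electronic energy above the separated molecules at PBE0-D3(BJ)/def2-SVP//B3LYP-D3(BJ)/def2-SVP in the gas phase that comes to 4.4 kcal/mol. In electronic energy in the gas phase, the change from B3LYP-D3(BJ)/def2-SVP to PBE0-D3(BJ)/def2-SVP//B3LYP-D3(BJ)/def2-SVP lowers the barrier, counted from the separated molecules, by 2.4 kcal/mol. The two sides come out with a -25.0 kcal/mol reaction energy in electronic energy between the separate, relaxed molecules of the two sides at PBE0-D3(BJ)/def2-SVP//B3LYP-D3(BJ)/def2-SVP in the gas phase.

One level remains, and I change the basis set once more. The saddle point on the same geometries has a barrier in electronic energy above the separated molecules at PBE0-D3(BJ)/def2-TZVP//B3LYP-D3(BJ)/def2-SVP in the gas phase that comes to 7.8 kcal/mol. I finish with a -24.4 kcal/mol reaction energy in electronic energy between the separate, relaxed molecules of the two sides at PBE0-D3(BJ)/def2-TZVP//B3LYP-D3(BJ)/def2-SVP in the gas phase.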